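The step as drawn is `C[CH-:5]/[NH+:2]=[N:8]/O.[CH4:1]>>C[CH:5]([NH:2][NH:8]O)[CH3:1]`. In this step, as in every member of its class, a carbon-carbon bond forms, a hydrogen-nitrogen bond forms, a carbon-hydrogen bond breaks and a nitrogen-nitrogen double bond becomes a single bond; the members are steps that start from two molecules, all from a public data set and recomputed here. Membership goes by the changing bonds and by which of them share an atom, not by what else the molecules bear; the largest member has 9 non-hydrogen atoms. Look at the open chain on the left. C5 carries a methyl group, one hydrogen and a formal negative charge, and it is bonded to N2. N2 carries one hydrogen and a formal positive charge, and a double bond joins it to N8. N8 carries a hydroxyl group and no hydrogen. The two formal charges sit on neighbouring atoms, and the molecule as a whole is neutral. The other partner is methane, four hydrogens on C1 and nothing else; H1 is the one of those four that moves. Two new bonds form and one breaks. C5-C1 forms, joining the carbon of methane to the negatively charged carbon of the chain. N8-H1 forms and C1-H1 breaks, which hands H1 from carbon to nitrogen. C5 and N8 are the two ends of a three-atom stretch with N2 in the middle, so methane adds across those two ends. In the product C5 bears two methyl groups, one hydrogen and N2, an isopropyl group on nitrogen; N8 now bears the former H1, and a single bond joins the two nitrogens. Both formal charges are gone. Geometries from B3LYP-D3(BJ)/def2-SVP; on them electronic energies in the gas phase, barriers from the separated molecules. Between B3LYP-D3(BJ)/def2-SVP and ωB97M-V/def2-TZVP this step's barrier moves by +1.4 kcal/mol: from 41.5 kcal/mol to 42.9 kcal/mol. The class's own record, 44 steps computed alike: a median move of +2.3 kcal/mol, eight of ten from +0.8 kcal/mol to +4.4 kcal/mol: this step lies inside that span. For a next step computed alike expect the barrier at ωB97M-V/def2-TZVP within 2.1 kcal/mol of its barrier at B3LYP-D3(BJ)/def2-SVP plus the class's median: it held in eight of ten or more of these steps. This step's own barriers, 41.5 kcal/mol at B3LYP-D3(BJ)/def2-SVP and 42.9 kcal/mol at ωB97M-V/def2-TZVP, differ by 1.4 kcal/mol; once the median is added the distance is 0.9 kcal/mol (the sum: 43.8 kcal/mol): within the allowance. This step belongs to the 44 steps counted.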